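How high is the barrier when this amide turns about its carbon-nitrogen bond? On the board we draw `CC(C)[C@@H:5](c1ccc(Cl)cc1)[C:2]([NH:4][c:1]1ncc(C(F)(F)F)s1)=[O:6]`. The moving part is C2-N4: C2 carries O6 and the branched carbon C5, while N4 carries H4 and C1 of the thiazole ring. The step is a rotation about the carbon-nitrogen bond of an N-aryl amide. We see an isopropyl group and a chlorophenyl ring on C5, and a trifluoromethyl group on the thiazole ring. OrbMol v2, a neural network potential, gave the geometries and energies.

A forecaster, given only the drawing and the motion, read the start as the less favoured cis-type amide, with the thiazole ring on the same side as the crowded carbon C5, and judged that the motion ran downhill. The end form, that forecaster reasoned, gained the intrinsic preference of secondary amides, relief of the clash between the ring and the bulky groups on C5, and a favourable contact between ring sulfur and O6 in a flat arrangement. The barrier, in this thinking, hung on how much donation from the nitrogen lone pair into the carbonyl was lost. The electron-poor thiazole, made poorer by its trifluoromethyl group, already competed for that lone pair, which left the amide bond weaker than in an alkyl amide and let the nitrogen keep donating into the ring at the saddle. The forecaster therefore placed the barrier from the end form below that of simple amides, and took the climb from the strained start as that figure minus the energy gap. C2-N4 was pictured as losing its partial double bond character and stretching at the saddle, with continued ring conjugation and the acyl group's pull holding it back from stretching further.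

We turn now to what the calculation finds, and we take the energies first. The potential was trained to reproduce ωB97M-V/def2-TZVPD results. We set the scale next. All is gas phase and electronic energy, with the starting form as the zero. We find a climb of 10.8 kcal/mol to the saddle point and a barrier of 18.9 kcal/mol for the way back. Only one starting conformer was followed. The guess for the barrier, 10.5 kcal/mol, lay 0.3 kcal/mol too low. Counted from the start, the final form is 8.1 kcal/mol lower. The guess for end minus start, -6.0 kcal/mol, lay 2.1 kcal/mol too high.

Next we follow the atoms around N4. H4 and C1 trade places: H4 is on the side of O6 before the turn, C1 after the turn. The torsion O6-C2-N4-H4 reads 53° at the saddle point, against about 10° before the turn and about 175° after the turn. The torsion angle O6-C2-N4-C1 goes from about 165° before the turn to -81° at the saddle point and to about 0° after the turn. At the saddle point both groups on N4 lean toward O6, one on each face of the carbonyl plane. The sum of the three bond angles at N4 goes from 355° before the turn to about 345° at the saddle point and to 360° after the turn.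

Then we read the bonds. Before the turn C2-N4 is 1.39 Å, at the saddle point 1.46 Å, after the turn 1.37 Å. For the axis at the saddle point the guess was 1.43 Å, 0.03 Å too short. Before the turn C2-O6 is 1.21 Å, at the saddle point 1.20 Å, after the turn 1.21 Å. C2-C5 goes from 1.53 Å before the turn to 1.52 Å at the saddle point and to 1.52 Å after the turn. A turn about N4-C1 comes with the motion. A note goes in the margin of the board. The bond can also turn with the nitrogen pyramid inverted; that saddle point was not computed.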